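Look at the drawing with me: `c1(ccccc1)CC[C@@H]1OC(C=C(OC)[C@H]1[OH:7])=O.n1(C)cc[n+:6]([C:9](C)=O)c1.O=C([O-:3])C>>c1ccc(CC[C@@H]2OC(=O)C=C(OC)[C@H]2[O:7][C:9](=O)C)cc1.O=C(C)[OH:3].Cn1c[n:6]cc1`. What do you see in the substrate? It carries a six-membered ring with an ester group built into it. O7 is the oxygen of the hydroxyl group, and H7 is its hydrogen. What sits next to that hydroxyl group? The ring carbon that bears O7 has two ring neighbours: the carbon with the methoxy group and the carbon with the phenylethyl chain. Now turn to the acetyl methylimidazolium. C9 is the acetyl carbon, and it bears a methyl group and a doubly bonded oxygen. It is also bonded to N6, the ring nitrogen drawn with the positive charge, while the other ring nitrogen bears a methyl group. And the acetate? It brings O3, drawn with the negative charge.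

Which bonds have to change? O7-C9 forms and H7-O3 forms, while C9-N6 breaks and O7-H7 breaks. The change drawn is an acyl transfer from an acyl imidazolium ion to an alcohol, with a carboxylate taking the proton.

So you have some questions to put to the transition state. How close has O7 come to C9? Does H7 sit closer to O7 or to O3? How much has C9-N6 stretched? Take the lengths: the optimised structure has 2.07 Å for O7-C9 and 1.06 Å for H7-O3 and 1.50 Å for C9-N6 and 1.42 Å for O7-H7 in the transition structure. For comparison, you have C9-N6 of length 1.45 Å at the path's reactant end and O7-H7 measuring 1.01 Å at the start of the path. On the other side of the equation, you have O7-C9 of length 1.37 Å in the path's last minimum and H7-O3 measuring 0.97 Å at the product end.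

What do the bond orders add? Here, GFN2-xTB provided the bond orders, of Wiberg's kind. The two forming bonds show O7-C9 with a bond order of 0.28 at the saddle and H7-O3 with a bond order of 0.64. The two breaking bonds show C9-N6 with a bond order of 0.86 and O7-H7 with a bond order of 0.20.

Now you can ask about the energy, and one convention applies: numbers mean gas-phase electronic energy, measured from the minimum at the start of the path; at the start of the path the molecules lie together as a single complex. The source of both geometries and energies is a neural network potential, OrbMol v2. The potential mimics ωB97M-V with def2-TZVPD. A small network trained on related steps at the potential's target DFT level corrected each electronic energy. How high is the step? The calculation returns an activation barrier of 8.4 kcal/mol. And what about the products? For them the step comes with a -15.1 kcal/mol reaction energy from one end of the path to the other, with the products together as one complex. Just one starting conformer and arrangement of the partners was followed. Zero-point energy is not part of the electronic energies, while a hydrogen moves in this step. At the end of this path the imidazole has left the carbon; a shallow tetrahedral adduct on the way is not ruled out at the reference level.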